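In `C/[N+:2]([O-:1])=[CH:8]/c1ccccc1Cl` the nitrogen N2 carries a methyl group and the oxygen O1, and a double bond joins it to C8. That carbon bears one hydrogen and a phenyl ring with a chlorine on the ring position next to the point of attachment. In `C1CC1[C:5]#[CH:9]` a triple bond joins C5, which carries a cyclopropyl ring, to C9, which carries a hydrogen. The reacting ends of the nitrone are C8 and O1, and those of the alkyne are C5 and C9. Two pairings are open.

The path named substituted carbon at carbon, `C/[N+:2]([O-:1])=[CH:8]/c1ccccc1Cl.C1CC1[C:5]#[CH:9]>>C[N:2]1[O:1][CH:9]=[C:5](C2CC2)[C@@H:8]1c1ccccc1Cl`, forms C8-C5 and O1-C9. The path named substituted carbon at oxygen, `C/[N+:2]([O-:1])=[CH:8]/c1ccccc1Cl.C1CC1[C:5]#[CH:9]>>C[N:2]1[O:1][C:5](C2CC2)=[CH:9][C@@H:8]1c1ccccc1Cl`, forms C8-C9 and O1-C5. In either case C8-N2 drops to a single bond and C5-C9 drops to a double bond. The products `C[N:2]1[O:1][CH:9]=[C:5](C2CC2)[C@@H:8]1c1ccccc1Cl` and `C[N:2]1[O:1][C:5](C2CC2)=[CH:9][C@@H:8]1c1ccccc1Cl` each hold a ring of five atoms, and they differ in whether the cyclopropyl ring stands on the carbon next to C8 or on the carbon next to O1.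

From these structures the forecaster argued that C5 brought up to C8 would force the cyclopropyl ring against the chlorinated aryl ring. It reasoned that C9 at C8 would avoid that contact, with C5 going to the open oxygen end. The forecaster thought that the cyclopropyl group would act as a donor through its bent bonds. The forecaster reasoned that C9 would then carry the larger coefficient in the highest occupied orbital of the alkyne. It reasoned that C8 would carry the larger coefficient of the lowest empty orbital of the nitrone. Matching the large lobes should pair C9 with C8 and C5 with O1. The forecaster judged that both effects would point the same way. The forecaster expected that the substituted carbon at oxygen path would have the lower barrier, and it guessed a size for the gap.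

Here the level is ωB97M-V/def2-TZVP//B3LYP-D3(BJ)/def2-SVP in the gas phase, energies are told in electronic energy and a barrier is measured from the separated molecules, save where something else is named. On the ordering of the two barriers, the blind forecast that the substituted carbon at oxygen path would have the lower barrier holds: the barrier in electronic energy above the separated molecules at ωB97M-V/def2-TZVP//B3LYP-D3(BJ)/def2-SVP in the gas phase on the substituted carbon at carbon path, 15.5 kcal/mol, is higher than that on the substituted carbon at oxygen path, 14.0 kcal/mol. The blind forecast of 3.0 kcal/mol for the gap by which the substituted carbon at oxygen path would lie below the other, both barriers taken in electronic energy above the separated molecules at ωB97M-V/def2-TZVP//B3LYP-D3(BJ)/def2-SVP in the gas phase, came out 1.5 kcal/mol too large, which counts as a hit. The substituted carbon at oxygen path is favoured over the substituted carbon at carbon path, of the paths computed, and the barrier in electronic energy above the separated molecules at ωB97M-V/def2-TZVP//B3LYP-D3(BJ)/def2-SVP in the gas phase of the substituted carbon at oxygen path lies 1.5 kcal/mol below that of the substituted carbon at carbon path.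

The saddle points come next. At each one the reacting atoms form a ring of five atoms. Charges are IAO charges and bond orders are Wiberg bond orders in the IAO basis, at B3LYP-D3(BJ)/def2-SVP. The transition state is early in both paths. C8-C5 has covered 33% of the way to its product bond order at the transition state of the substituted carbon at carbon path, and O1-C9 has covered 34% of the way to its product bond order. O1-C9 and C8-C5 are about equally far along at the transition state of the substituted carbon at carbon path. C8-C9 has covered 36% of the way to its product bond order at the transition state of the substituted carbon at oxygen path, and O1-C5 has covered 29% of the way to its product bond order.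

Among the charges of the nitrone atoms, the charge on C8 at the transition state of the substituted carbon at carbon path, -0.04 e, and that at the transition state of the substituted carbon at oxygen path, -0.03 e, are about the same, and the charge on O1 at the transition state of the substituted carbon at carbon path, -0.41 e, is more positive than that at the transition state of the substituted carbon at oxygen path, -0.44 e. The two alkyne carbons show a charge of -0.08 e on C5 at the transition state of the substituted carbon at carbon path and a charge of -0.16 e on C9. The same two carbons, taken in the same order, show a charge of 0.03 e on C5 at the transition state of the substituted carbon at oxygen path and a charge of -0.28 e on C9.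

Beyond the saddle points, the two products have their own energies: the reaction energy in electronic energy between the separate, relaxed molecules of the two sides at ωB97M-V/def2-TZVP//B3LYP-D3(BJ)/def2-SVP in the gas phase on the substituted carbon at oxygen path, -49.7 kcal/mol, is lower than that on the substituted carbon at carbon path, -47.4 kcal/mol. Finally, the barrier in electronic energy above the separated molecules at B3LYP-D3(BJ)/def2-SVP in the gas phase on the substituted carbon at carbon path, 10.7 kcal/mol, and that on the substituted carbon at oxygen path, 10.2 kcal/mol, are about the same.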